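Notes to self on one step: the sulfenic acid and the alkyne.

Start with the drawing. `Fc1cc(F)cc([C:5]#[CH:9])c1` is a terminal alkyne: C5 carries the benzene ring, which has a fluorine on each of the two positions meta to C5, and C9 carries a single hydrogen. `C[S:4][OH:6]` is a short chain: a methyl group on S4, O6 on S4, and H6 on O6. C5 is the substituted end of the triple bond, C9 the open end.

The whole change as drawn is `Fc1cc(F)cc([C:5]#[CH:9])c1.C[S:4][OH:6]>>C[S@:4]([C:5](c1cc(F)cc(F)c1)=[CH2:9])=[O:6]`.

Reading across the arrow: C9-H6 forms, C5-S4 forms, O6-H6 breaks. So H6 goes from O6 to C9, and S4 ends up on C5, the carbon that bears the ring. S4 then carries the methyl group, C5 and O6, and C9 is a methylene end. On the product side the link between C5 and C9 is drawn as a double bond, and O6 stays on S4, now drawn doubly bonded. The ring with its two fluorines and the methyl group on S4 are untouched in the drawing: neither takes part in any bond that changes. Two new bonds, one broken.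

As drawn, from left to right, this step is a syn addition of a sulfenic acid to an alkyne over five centres, giving the vinyl sulfoxide.

The atoms in play are H6, O6, S4, C5 and C9. From here on, here the level is B3LYP-D3(BJ)/def2-SVP in the gas phase, energies are told in electronic energy and a barrier is measured from the complex of the two partners, save where something else is named. For the bonds, the charges are IAO charges and the bond orders are of Wiberg's kind, in the IAO basis.

The three bonds to watch are C9-H6, C5-S4 and O6-H6. The point at 24% of the stretch of the path in which the bonds change has an electronic energy at B3LYP-D3(BJ)/def2-SVP in the gas phase of 10.1 kcal/mol above the complex of the two partners, with 1.78 Å for C9-H6 (bond order 0.11), 2.63 Å for C5-S4 (0.13), 1.00 Å for O6-H6 (0.75).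

H6 is the atom shared by two of these bonds. Do O6-H6 and C9-H6 change one after the other, or as a pair? Along the path O6-H6 and C9-H6 change together. And at the transition state, which of the two has come further? At the transition state, O6-H6 and C9-H6 are about equally far along.

How far have the bond changes come at the transition state as a whole? Judged by how far the bond changes have come at the transition state, 39% on average (under 40% early, over 60% late), the transition state is early; the per cent of the stretch says where it lies on the way, which is another measure. Where on the stretch does it lie? The transition state lies at 51% of the stretch of the path in which the bonds change. How high is it? The calculation gives a barrier of 15.0 kcal/mol at B3LYP-D3(BJ)/def2-SVP in the gas phase, in electronic energy, above the complex of the two partners. Beside it stands a barrier of 18.6 kcal/mol at ωB97M-V/def2-TZVP//B3LYP-D3(BJ)/def2-SVP in the gas phase, in electronic energy, above the complex of the two partners.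

Now the same three bonds, C9-H6, C5-S4 and O6-H6, at the top. The point at 51% of the stretch of the path in which the bonds change has an electronic energy at B3LYP-D3(BJ)/def2-SVP in the gas phase of 15.0 kcal/mol above the complex of the two partners, with 1.46 Å for C9-H6 (bond order 0.35), 2.39 Å for C5-S4 (0.36), 1.15 Å for O6-H6 (0.53). From the point at 51% of that stretch the energy has 33.3 kcal/mol yet to fall to the minimum at the product end of the path. The step comes out with a -18.3 kcal/mol reaction energy at B3LYP-D3(BJ)/def2-SVP in the gas phase, in electronic energy, between the minima at the two ends of the path. A basis as small as def2-SVP describes oxidised sulfur poorly. For steps of this kind the more reliable ωB97M-V/def2-TZVP puts the reaction energy about 7 kcal/mol lower than B3LYP-D3(BJ)/def2-SVP does, which would make it about -25 kcal/mol for this step.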